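In the reaction as drawn, `C/[CH:6]=[CH:7]/[CH2:2][CH2:1]/[CH:9]=[CH:5]/c1ccc(O)cc1>>C[C@@H:6]([CH:7]=[CH2:2])[C@H:5](c1ccc(O)cc1)[CH:9]=[CH2:1]`, a methyl group sits on C6 and a para-hydroxyphenyl group sits on C5. C6 and C7 share one double bond, C9 and C5 share the other, and two methylene carbons, C2 and C1, link the two alkenes. As drawn, from left to right, this step is a Cope rearrangement.

C6-C5 forms and C2-C1 breaks. C6-C7 drops to a single bond, C9-C5 drops to a single bond, C7-C2 rises to a double bond and C1-C9 rises to a double bond. At the transition state the reacting atoms form a ring of six atoms, and its shape is a boat.

From the structures, the forecaster reasoned that losing the conjugation between the ring and its alkene would cost energy. Turning each internal alkene into a terminal one should cost a further amount. The forecaster expected the two new branched carbons to repay little of this, and it concluded that the step would run clearly uphill. For the climb, the forecaster pictured the unsubstituted parent going through a chair as its baseline. The aryl group at a bond-forming end should ease the climb, and the methyl group should matter little. The boat shape was expected to add a penalty over the chair, and the uphill energy change was expected to push the saddle point higher.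

Now for the climb itself: what follows is electronic energy at ωB97M-V/def2-TZVP on geometries from B3LYP-D3(BJ)/def2-SVP in the gas phase, with each barrier counted from the reactant at its lowest located minimum, wherever nothing else is named. The climb to the saddle point comes to a barrier of 47.9 kcal/mol at ωB97M-V/def2-TZVP//B3LYP-D3(BJ)/def2-SVP in the gas phase, in electronic energy, above the reactant at its lowest located minimum. The blind forecast of 39.0 kcal/mol for the barrier in electronic energy above the reactant at its lowest located minimum at ωB97M-V/def2-TZVP//B3LYP-D3(BJ)/def2-SVP in the gas phase proved 8.9 kcal/mol too low.

A second starting point gives a barrier of 47.7 kcal/mol at ωB97M-V/def2-TZVP//B3LYP-D3(BJ)/def2-SVP in the gas phase, in electronic energy, above the minimum at the reactant end of the path.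

Next comes the choice of method on the same structures. With the saddle point and the minima on both sides kept as optimised at B3LYP-D3(BJ)/def2-SVP, the barrier in electronic energy above the reactant at its lowest located minimum in the gas phase comes to 39.8 kcal/mol at B3LYP-D3(BJ)/def2-SVP, 47.4 kcal/mol at M06-2X/6-31G(d), 43.2 kcal/mol at PBE0-D3(BJ)/def2-TZVP, 48.9 kcal/mol at ωB97X-D/def2-SVP and 47.9 kcal/mol at ωB97M-V/def2-TZVP. Each of the others can be set against the method that made the geometries. Set against B3LYP-D3(BJ)/def2-SVP, M06-2X/6-31G(d)//B3LYP-D3(BJ)/def2-SVP raises the barrier, counted from the reactant at its lowest located minimum, by 7.6 kcal/mol; both barriers are in electronic energy in the gas phase. In the same way, set against B3LYP-D3(BJ)/def2-SVP, PBE0-D3(BJ)/def2-TZVP//B3LYP-D3(BJ)/def2-SVP raises the barrier, counted from the reactant at its lowest located minimum, by 3.4 kcal/mol; both barriers are in electronic energy in the gas phase. Likewise, set against B3LYP-D3(BJ)/def2-SVP, ωB97X-D/def2-SVP//B3LYP-D3(BJ)/def2-SVP raises the barrier, counted from the reactant at its lowest located minimum, by 9.1 kcal/mol; both barriers are in electronic energy in the gas phase.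

The surrounding medium comes last. Going from the gas phase to a conductor-like polarizable continuum model of toluene at B3LYP-D3(BJ)/def2-SVP, in electronic energy, moves the barrier, counted from the reactant at its lowest located minimum, by 0.0 kcal/mol: the two values count as about the same. Next, going from the gas phase to the SMD (solvation model based on density) continuum model of toluene at B3LYP-D3(BJ)/def2-SVP, in electronic energy, raises the barrier, counted from the reactant at its lowest located minimum, by 1.5 kcal/mol. Then, going from the gas phase to a conductor-like polarizable continuum model of acetonitrile at B3LYP-D3(BJ)/def2-SVP, in electronic energy, moves the barrier, counted from the reactant at its lowest located minimum, by 0.0 kcal/mol: the two values count as about the same.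

That leaves where the step leads. The path ends with a reaction energy of 5.2 kcal/mol at ωB97M-V/def2-TZVP//B3LYP-D3(BJ)/def2-SVP in the gas phase, in electronic energy, between the minima at the two ends of the path. The two species show a reaction energy of 5.4 kcal/mol at ωB97M-V/def2-TZVP//B3LYP-D3(BJ)/def2-SVP in the gas phase, in electronic energy, between the reactant and the product, each at its lowest located minimum. The path also shows a reaction energy of 8.1 kcal/mol at B3LYP-D3(BJ)/def2-SVP in the gas phase, in electronic energy, between the minima at the two ends of the path. As for the energy between the two ends, the blind forecast of 9.0 kcal/mol for the reaction energy in electronic energy between the reactant and the product, each at its lowest located minimum at ωB97M-V/def2-TZVP//B3LYP-D3(BJ)/def2-SVP in the gas phase proved 3.6 kcal/mol too high.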